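A: The bonds, by label. In `[H]/[N:6]=[C:4](\N)[CH:8]=[C:5]=O` the imine nitrogen N6 and the ketene carbon C5 are unbonded, and N6-C5 forms. That closes the ring of `N[C:4]1=[CH:8][C:5](=O)[NH:6]1`.
B: And the bonds already there?
A: As drawn, C8-C5 drops to a single bond, C4-C8 rises to a double bond, and C4-N6 drops to a single bond. N6 keeps its hydrogen throughout, and the amino group stays on C4.
B: So nothing is cleaved outright. Which atoms take part at the saddle point?
A: N6, C4, C8 and C5; at the saddle point the reacting atoms form a ring of four.
B: Then the question is how high the climb to that saddle point is, and where the product lies against the reactant. State your convention before any number.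
A: Here it is: barriers are counted from the minimum at the reactant end of the path; unless something else is named they are given in electronic energy, in the gas phase, at B3LYP-D3(BJ)/def2-SVP.
B: Go on, with the level of the geometries.
A: For the climb the calculation gives a 12.2 kcal/mol barrier in electronic energy above the minimum at the reactant end of the path at B3LYP-D3(BJ)/def2-SVP in the gas phase. For the ring closure as a whole it gives a reaction energy of 5.8 kcal/mol in electronic energy between the minima at the two ends of the path at B3LYP-D3(BJ)/def2-SVP in the gas phase.
B: How does the number move at another level, taken as a single point on the optimised saddle point and the minima on both sides of it?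
A: Take the closest name next. The calculation gives a 12.1 kcal/mol barrier in electronic energy above the minimum at the reactant end of the path at B3LYP/def2-SVP//B3LYP-D3(BJ)/def2-SVP in the gas phase.
B: And the shift?
A: As for the comparison, set against B3LYP-D3(BJ)/def2-SVP, B3LYP/def2-SVP//B3LYP-D3(BJ)/def2-SVP moves the barrier, counted from the minimum at the reactant end of the path, by 0.1 kcal/mol, which counts as about the same, both in electronic energy in the gas phase. The same level yields a reaction energy of 5.3 kcal/mol in electronic energy between the minima at the two ends of the path at B3LYP/def2-SVP//B3LYP-D3(BJ)/def2-SVP in the gas phase.
B: Now the remaining level on your list. What does it make of the barrier?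
A: There the calculation gives a 14.0 kcal/mol barrier in electronic energy above the minimum at the reactant end of the path at ωB97M-V/def2-TZVP//B3LYP-D3(BJ)/def2-SVP in the gas phase.
B: Against the level of the geometries?
A: In that comparison, set against B3LYP-D3(BJ)/def2-SVP, ωB97M-V/def2-TZVP//B3LYP-D3(BJ)/def2-SVP raises the barrier, counted from the minimum at the reactant end of the path, by 1.8 kcal/mol, both in electronic energy in the gas phase.
B: And the energy between the two minima?
A: For that the calculation gives a reaction energy of 5.6 kcal/mol in electronic energy between the minima at the two ends of the path at ωB97M-V/def2-TZVP//B3LYP-D3(BJ)/def2-SVP in the gas phase.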